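The forecaster thought that everything would turn on one ring carbon. I write the step down: `COC(=O)Oc1cc[c:6]([O:7]/[C:3](C(F)(F)F)=[N:8]/C)cc1>>COC(=O)Oc1cc[c:6]([N:8](C)[C:3](C(F)(F)F)=[O:7])cc1`. As drawn, from left to right, this step is a Chapman rearrangement.

Now I read the drawing. C6 is that ring carbon. On the left it carries O7, and O7 is bonded to C3. C3 carries the trifluoromethyl group and a double bond to N8, and N8 carries a methyl group. The para position of the ring bears the carbonate group through oxygen. On the right N8 sits on C6. Two changes are drawn at the ring. C6-N8 forms. C6-O7 breaks. Two more are drawn at C3. O7-C3 rises to a double bond. C3-N8 drops to a single bond.

Back to the forecaster's line of thought. The forecaster pictured C6 partly bonded to both N8 and O7 at the transition state. The forecaster reasoned that their shared link to C3 would close a ring through C6. That arrangement should force poor angles on the approaching nitrogen lone pair and on the departing oxygen. The aryl ring should also pay a price at C6. The trifluoromethyl group was thought to draw density from N8 and make it a weaker nucleophile. The carbonate group was thought to act as a lone-pair donor and should not lower the barrier much. The forecaster argued that these features would push the barrier up. The forecaster concluded with a figure for the barrier.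

Then the shape of the saddle. The forecaster reasoned that the forming and the breaking bond were of similar strength. It judged that the energy released toward the amide would be too small to shift the saddle far toward the reactant. It expected a central transition state. It guessed a length for each bond, with C6-O7 slightly shorter than C6-N8.

Now the calculation. The saddle point has a single imaginary frequency of 626i cm-1, and the path has a single stage.

How high is it? Barriers are counted from the minimum at the reactant end of the path; unless something else is named they are given in electronic energy, in the gas phase, at ωB97M-V/def2-TZVP//B3LYP-D3(BJ)/def2-SVP. The climb comes out at a 45.1 kcal/mol barrier in electronic energy above the minimum at the reactant end of the path at ωB97M-V/def2-TZVP//B3LYP-D3(BJ)/def2-SVP in the gas phase. The blind forecast of 39.0 kcal/mol for the barrier in electronic energy above the minimum at the reactant end of the path at ωB97M-V/def2-TZVP//B3LYP-D3(BJ)/def2-SVP in the gas phase lies 6.1 kcal/mol under the calculated value. The other end of the path comes with a -18.6 kcal/mol reaction energy in electronic energy between the minima at the two ends of the path at ωB97M-V/def2-TZVP//B3LYP-D3(BJ)/def2-SVP in the gas phase.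

Now the bond that breaks. In the optimised reactant I find a C6-O7 distance of 1.39 Å at the reactant end of the path. The saddle point has a C6-O7 distance of 1.81 Å at the transition state. The forecast of 1.90 Å for C6-O7 is 0.09 Å longer than the calculated value and counts as a hit.

On to the bond that forms. The optimised product has a C6-N8 distance of 1.44 Å at the product end of the path. The saddle point shows a C6-N8 distance of 1.92 Å at the transition state. The forecast of 2.00 Å for C6-N8 is 0.08 Å longer than the calculated value and counts as a hit.

One question remains: how far has each bond come? The charges are IAO charges and the bond orders are of Wiberg's kind, in the IAO basis, at B3LYP-D3(BJ)/def2-SVP. At the saddle point I find a bond order of 0.46 for C6-N8 at the transition state and a bond order of 0.50 for C6-O7. Around C3 the same structure carries a bond order of 1.32 for O7-C3 and a bond order of 1.58 for C3-N8. C6-N8 has covered 46% of the way to its product bond order, and C6-O7 has covered 49% of the way to its product bond order. The two forming and breaking bonds have made 47% of their change in bond order on average. The blind forecast that the transition state would be central holds: this is a central transition state.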